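Which bonds have to be made and broken in `C[CH3:4].[H]/[N:9]=[N+:5](\[C@@H](C)N)[C-:7]=C>>C=[C:7]([N:5](C(C)N)[NH2:9])[CH2:4]C`? Two bonds form, C4-C7 and N9-H4, and one breaks, C4-H4. N5-N9, drawn double on the left, drops to a single bond. What does each partner do? The molecule `C[CH3:4]` gives up H4 to N9 and binds through C4 to C7. On the left, N5 carries a formal plus charge and C7 a formal minus charge. On the right, in `C=[C:7]([CH2:4]C)[N:5]([NH2:9])C(C)N`, neither atom carries a formal charge. What is bonded to C7 at the end? The methylene end, the new ethyl group and N5. And N5? It keeps its aminoethyl group and now bears N9 as an amino group.

At the saddle point of this step, the reacting atoms form a ring of five atoms: C4, H4, N9, N5 and C7. That saddle point and the minima on both sides were optimised at B3LYP-D3(BJ)/def2-SVP. Every other level here is a single point on those structures. Two questions are open. How high is the barrier of this step? And how far does that number differ from level to level?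

Unless something else is named, an energy here is an electronic energy at B3LYP-D3(BJ)/def2-SVP in the gas phase, and a barrier is counted from the separated molecules. Take the shifts before the barriers, and keep the geometry's own level as your reference. What does the first change of level do? Going from B3LYP-D3(BJ)/def2-SVP to B3LYP/def2-SVP//B3LYP-D3(BJ)/def2-SVP, in electronic energy in the gas phase, raises the barrier, counted from the separated molecules, by 5.7 kcal/mol. What about the second single point? Going from B3LYP-D3(BJ)/def2-SVP to M06-2X/def2-TZVP//B3LYP-D3(BJ)/def2-SVP, in electronic energy in the gas phase, raises the barrier, counted from the separated molecules, by 2.4 kcal/mol. And the third? Going from B3LYP-D3(BJ)/def2-SVP to ωB97M-V/def2-TZVP//B3LYP-D3(BJ)/def2-SVP, in electronic energy in the gas phase, raises the barrier, counted from the separated molecules, by 2.3 kcal/mol.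

Now for the barriers themselves, in the same order, beginning at the reference. There the calculation gives a barrier of 25.8 kcal/mol in electronic energy above the separated molecules at B3LYP-D3(BJ)/def2-SVP in the gas phase. Then comes a barrier of 31.5 kcal/mol in electronic energy above the separated molecules at B3LYP/def2-SVP//B3LYP-D3(BJ)/def2-SVP in the gas phase. The next single point brings a barrier of 28.2 kcal/mol in electronic energy above the separated molecules at M06-2X/def2-TZVP//B3LYP-D3(BJ)/def2-SVP in the gas phase. And the third single point leaves you with a barrier of 28.1 kcal/mol in electronic energy above the separated molecules at ωB97M-V/def2-TZVP//B3LYP-D3(BJ)/def2-SVP in the gas phase.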